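`c1ccc(C[N+:7]([BH3-:1])=[CH2:8])cc1`

H1-C8 is the bond to be made and B1-H1 the bond to be broken in `c1ccc(C[N+:7]([BH3-:1])=[CH2:8])cc1>>c1ccc(C[N:7]([BH2:1])[CH3:8])cc1`.

The step drawn here, read from left to right, is a hydride shift from boron to carbon in the Lewis adduct of a borane and an imine. The step starts from the Lewis adduct of the borane and the imine, and the B-N bond stays; the saddle point and the path are computed here for that adduct alone, in the gas phase.

What stands at the reacting atoms of the reactant? B1 bears three hydrogens, H1 among them, and a formal negative charge. N7, joined to B1, bears a formal positive charge and a benzyl group, and a double bond ties it to C8. C8 bears two hydrogens.

Where does H1 end up? It leaves B1 and passes to C8, which then bears three hydrogens as a methyl group on N7.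

What becomes of the double bond? C8-N7 drops to a single bond, and N7 then has three single bonds: to B1, to C8 and to the benzyl carbon.

What becomes of the formal charges? Neither B1 nor N7 carries one in the product, where B1 has three partners as drawn: two hydrogens and N7.

The zero of every barrier is the reactant at its lowest located minimum; the level is B3LYP-D3(BJ)/def2-SVP throughout, and the kind of energy is electronic; nothing was optimised in a solvent model: the gas-phase geometries are kept, and the energy in such a model is computed on them as they are. For this step the calculation gives a barrier of 30.3 kcal/mol in the gas phase and of 31.9 kcal/mol in a conductor-like polarizable continuum model of toluene: a change of +1.6 kcal/mol. Taking the 108 counted steps of the class together, the shift of the barrier has +1.4 kcal/mol as its median and +1.0 kcal/mol to +1.8 kcal/mol as the span of eight in ten; this step, itself counted, lies within that span. Should a further step of the class come up, to get the barrier in the conductor-like model of toluene, add 1.4 kcal/mol to the one in the gas phase; the margin that goes with the estimate is 0.4 kcal/mol, the span's greatest distance from the median; the margin is as wide as the shift scatters in the class and says nothing of a model's accuracy. Carried out on this step, the rule gives 30.3 kcal/mol plus 1.4 kcal/mol, that is 31.7 kcal/mol; the barrier computed in the conductor-like model of toluene is 31.9 kcal/mol, so that 0.2 kcal/mol lies between the two, inside the margin; with nothing added the gap would be 1.6 kcal/mol.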